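How high is the barrier of the step drawn here? A full answer begins with the drawing and takes the metal, the moving atoms, the open questions, the shape and the energies in that order.

`C[C@H]1CC[C@H]2C(C)(C)[C:1](=[O:2])[C@@]3(C)C[C@@H](O)[C@@]12C3.[FeH2:3]<-1<-2(<-[P:4](C)(C)CC[NH:6]2CC[P:7]1(C)C)<-[C-]#[O+]>>C[C@H]1CC[C@H]2C(C)(C)[C@H:1]([O-:2])[C@@]3(C)C[C@@H](O)[C@@]12C3.[FeH+:3]<-1<-2(<-[P:4](C)(C)CC[NH:6]2CC[P:7]1(C)C)<-[C-]#[O+]`

The step is the shift of a hydride from a pincer complex of iron to a carbonyl group, as far as the ion pair. On the organic side stands a ketone, in which C1 is bonded to O2 within a bridged carbon skeleton. One neighbour of C1 carries a pair of methyl groups, the other carries a single methyl group, and elsewhere the skeleton bears a hydroxyl group. The neural network potential OrbMol v2 produced both energies and geometries.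

Now the metal. At the start Fe3 carries carbon monoxide and an amine pincer with two dimethylphosphino arms. Fe3 also bears the hydrides H3a and H3b, and N6 bears H6. Each arm runs from N6 through a chain of carbon atoms to P4 or P7, and each chain completes a ring through Fe3.

Next, the moving atoms. As the drawing has it, C1-H3b forms, and Fe3-H3b breaks. In the final drawing C1 bears the former H3b, O2 carries a negative charge and Fe3 a positive one, while H3a stays on Fe3 and H6 stays on N6.

The drawing leaves some questions open. Do the partners start apart? The two molecules make up a single complex at the start. Does H3b leave Fe3 completely? The drawing omits it, but at the end H3b is still held by Fe3 as well. What holds the charged O2? The step ends at an ion pair, in which O2 is held by H6 on N6. Which spin state do the points carry? All three points were computed with paired spins, as a singlet.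

The shape comes next. Bond lengths at the start and the end are left out, as too few were checked. C1-H3b comes to 1.59 Å at the top of the barrier, and Fe3-H3b is 1.70 Å at the top of the barrier. O2···H6 reads 1.78 Å at the top of the barrier, and at the top of the barrier N6-H6 is 1.04 Å. O2-C1 is 1.26 Å at the top of the barrier, and at the top of the barrier Fe3-H3a comes to 1.53 Å. Around the metal, Fe3-P4 reads 2.19 Å at the top of the barrier, and Fe3-P7 is 2.21 Å at the top of the barrier. Fe3-N6 is 2.07 Å at the top of the barrier.

OrbMol v2 aims to copy ωB97M-V/def2-TZVPD; a small network trained at that level on similar steps corrected its electronic energies. The energies now answer the opening question. Gas-phase electronic energy is meant, counted from the starting form. This step has an activation barrier of 15.2 kcal/mol. The barrier is counted from one conformer and arrangement of the partners, and a lower one may exist. The second minimum sits 12.3 kcal/mol above the first, and the final form faces a barrier of 2.9 kcal/mol for the way back. One barrier of the step, forward or back, is near the method's error. The electronic energies contain no zero-point energy, and a hydrogen moves in this step.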